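When I look at `Fc1c(F)c(F)c(-[c:3]2[n:6][n:2][n:7](-c3ccccc3)[n:8]2)c(F)c1F>>Fc1c(F)c(F)c([C:3]#[N+:8][N-:7]c2ccccc2)c(F)c1F.[N:6]#[N:2]`, what has to happen to the ring, and what does the barrier of this step come to in two kinds of calculation?

Two bonds have to break, C3-N6 and N7-N2, and two others, C3-N8 and N2-N6, have to end up as triple bonds. As drawn, from left to right, this step is a loss of dinitrogen from a 2,5-disubstituted tetrazole to a nitrile imine.

Let us take the reactant as drawn. It is a five-membered ring of one carbon and four nitrogens. C3 is the ring carbon, and it carries a benzene ring with five fluorine atoms on it, a pentafluorophenyl group. N7 is the ring nitrogen that carries a phenyl group, and this phenyl group has no substituents. Walk round the ring from C3: you meet N6, then N2, then N7, then N8, and so you come back to C3. N6, N2 and N8 carry no substituent at all.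

Now cut the ring at C3-N6 and at N7-N2. N6 and N2 are neighbours, and they leave as one small molecule, dinitrogen, held by the triple bond N2-N6. The fifth bond of the ring stays in place, and it keeps N8 bonded to N7. What is new in the open chain is the triple bond C3-N8, with a formal positive charge on N8 and a formal negative charge on N7. C3 now bears the pentafluorophenyl group and that triple bond, and N7 still bears its phenyl group. The two outer rings take part in no bond change as drawn.

Counted from the reactant at its lowest located minimum: electronic energies, gas phase, geometries from B3LYP-D3(BJ)/def2-SVP throughout.

Between B3LYP/def2-SVP and B3LYP-D3(BJ)/def2-SVP this step's barrier moves by 0.0 kcal/mol: from 37.5 kcal/mol to 37.5 kcal/mol. The class's own record, 125 steps computed alike: a median move of 0.0 kcal/mol, eight of ten from -0.5 kcal/mol to +0.2 kcal/mol: this step lies inside that span. Between B3LYP/def2-SVP and B3LYP-D3(BJ)/def2-SVP the class's median move is small, 0.0 kcal/mol: on a next step of this class computed alike it is the allowance that counts: 0.5 kcal/mol around the barrier at B3LYP/def2-SVP with the median added, as in eight of ten or more of these steps. Tried on this step: 37.5 kcal/mol expected, 37.5 kcal/mol found at B3LYP-D3(BJ)/def2-SVP: off by 0.0 kcal/mol, inside the allowance.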